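We write the step on the board: `C(=CCC[C@H]([N:7]1C[C@@]2(C(C(C)(C)[C@@H](O)CC2)=CC1)C)C)(C)C.C(=C)[CH2:3][Br:4]>>C=C[CH2:3][N@+:7]1([C@H](C)CCC=C(C)C)CC=C2C(C)(C)[C@@H](O)CC[C@]2(C)C1.[Br-:4]`.

The forecaster thought first that N7 should attack C3 from the back and expel bromide in a single move. It reasoned that two neutral partners give a cation and an anion, and that this separation of charge should cost energy.

Let us read the drawing. N7 carries three carbons: two methylenes of a six-membered ring and a secondary carbon bearing a methyl group and an alkenyl chain. C3 carries Br4 and a vinyl group. N7-C3 forms and C3-Br4 breaks. In the product N7 bears four carbons and a formal positive charge. The drawing shows a halide displacement at carbon by a tertiary amine.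

The forecaster expected the vinyl group beside C3 to help through overlap with the p-like orbital at C3. It judged the carbon-bromine bond to be weak and bromide to be a good leaving group. It reasoned that alkyl groups on N7 should make it a better donor. The forecaster argued that repulsion from the ring and the branched group on N7 should raise the barrier and keep the forming bond long. It concluded that the barrier should come out under those of simple unactivated amine and halide pairs. It expected C3-Br4 to be stretched past its normal length at the saddle point. It expected N7-C3 to be long there against the bond in the product.

Now to the calculation. Structures and energies were produced by a neural network potential named OrbMol v2. The scale is gas-phase electronic energy, from the partners' complex, unless said otherwise.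

How high is the climb to the transition state? We arrive at a barrier that comes to 26.8 kcal/mol. The blind guess of 20.0 kcal/mol for the barrier lies 6.8 kcal/mol under the calculated value. A single starting conformer underlies the barrier.

GFN2-xTB supplied both the charges and the Wiberg bond orders. How far have the two changing bonds come at the transition state? There we read a bond order of 0.34 for N7-C3 in the transition state and a bond order of 0.44 for C3-Br4.

Now the lengths, with the breaking bond in view. The reactant has C3-Br4 at 1.96 Å at the path's reactant end, and the saddle point has a C3-Br4 length of 2.57 Å in the transition structure. The forecast of 2.50 Å for C3-Br4 is 0.07 Å shorter than the calculated value.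

Next, the forming bond. The product has an N7-C3 length of 1.52 Å at the product end, and the saddle point has N7-C3 of length 2.03 Å in the transition structure. The forecast of 2.10 Å for N7-C3 is 0.07 Å longer than the calculated value. The potential mimics ωB97M-V with def2-TZVPD.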